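`[H]/N=[C:5](N)\[CH:9]=[C:6](\N)[CH:7]=O`

Start with the ring of four reacting atoms at the saddle point of this step: C5, C9, C6 and C7. Read the drawn reaction with me: `[H]/N=[C:5](N)\[CH:9]=[C:6](\N)[CH:7]=O>>[H]/N=[C:5](/N)[CH:7]=O.N[C:6]#[CH:9]`.

What do you see on the left? C5 carries two nitrogens and is joined to C9. C9 is double-bonded to C6, and C6 carries an amino group and the aldehyde carbon C7. What has to change? The new bond C5-C7 forms, while C5-C9 breaks and C6-C7 breaks. That makes one bond formed and two broken. C6-C9, drawn double on the left, is drawn triple on the right, in `C#CN`. The aldehyde carbon is bonded to C5 in the other product, `[H]/N=C(/N)C=O`.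

The saddle point and the minima on both sides were optimised at B3LYP-D3(BJ)/def2-SVP in gas phase. Every other level you meet today is a single point on those geometries. Three questions are open. How high is this saddle point above its reactant minimum at each level? How far does that number differ from level to level? And what lies between the two minima?

The level is B3LYP-D3(BJ)/def2-SVP in the gas phase and the energies are given in electronic energy, unless something else is named; a barrier is counted from the minimum at the reactant end of the path.

So how high is the saddle point? The calculation gives a barrier of 96.4 kcal/mol in electronic energy above the minimum at the reactant end of the path at B3LYP-D3(BJ)/def2-SVP in the gas phase. The next single point brings a barrier of 97.2 kcal/mol in electronic energy above the minimum at the reactant end of the path at B3LYP/def2-SVP//B3LYP-D3(BJ)/def2-SVP in the gas phase. Go on one step, and you get a barrier of 93.8 kcal/mol in electronic energy above the minimum at the reactant end of the path at M06-2X/def2-TZVP//B3LYP-D3(BJ)/def2-SVP in the gas phase. The last single point returns a barrier of 94.1 kcal/mol in electronic energy above the minimum at the reactant end of the path at ωB97M-V/def2-TZVP//B3LYP-D3(BJ)/def2-SVP in the gas phase.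

Now turn to the two ends of the path. You begin with a reaction energy in electronic energy between the minima at the two ends of the path at B3LYP-D3(BJ)/def2-SVP in the gas phase that comes to 40.8 kcal/mol. Next stands a reaction energy in electronic energy between the minima at the two ends of the path at B3LYP/def2-SVP//B3LYP-D3(BJ)/def2-SVP in the gas phase that comes to 39.9 kcal/mol. Then comes a reaction energy in electronic energy between the minima at the two ends of the path at M06-2X/def2-TZVP//B3LYP-D3(BJ)/def2-SVP in the gas phase that comes to 33.9 kcal/mol, and the last single point leaves you with a reaction energy in electronic energy between the minima at the two ends of the path at ωB97M-V/def2-TZVP//B3LYP-D3(BJ)/def2-SVP in the gas phase that comes to 35.9 kcal/mol.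

Back to the barrier, and to the shifts, taken in the same order. What does the dispersion term do? At B3LYP-D3(BJ)/def2-SVP, in electronic energy, the D3(BJ) dispersion term moves the barrier, counted from the minimum at the reactant end of the path, by 0.8 kcal/mol, which counts as about the same. And the next change of level? In electronic energy in the gas phase, the change from B3LYP-D3(BJ)/def2-SVP to M06-2X/def2-TZVP//B3LYP-D3(BJ)/def2-SVP lowers the barrier, counted from the minimum at the reactant end of the path, by 2.6 kcal/mol. And the remaining one? In electronic energy in the gas phase, the change from B3LYP-D3(BJ)/def2-SVP to ωB97M-V/def2-TZVP//B3LYP-D3(BJ)/def2-SVP lowers the barrier, counted from the minimum at the reactant end of the path, by 2.3 kcal/mol.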